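Student: How high is the barrier when `C=C(NC)/C(N)=C\O` closes to `C=C1[C-](N)[C@H](O)[N@@H+]1C`, and what does the transition state look like?

Tutor: Let me start with somebody who saw only the two drawings. The forecaster thought at once of a difficult ring closure. Here is what anyone can read off the structures. In `C=C(/[C:3](N)=[CH:4]\O)[NH:6]C` the nitrogen N6 carries a methyl group and one hydrogen. C4 is the end of a double bond to C3 and bears the hydroxyl group, and C3 bears the amino group. In `C=C1[C-:3](N)[C@H:4](O)[N@@H+:6]1C` the N6-C4 bond forms, and a ring of four atoms closes. No hydrogen moves, so N6 is drawn with a positive formal charge and C3 with a negative one.

The forecaster reasoned that the short tether would give the lone pair of N6 a poor line of approach to C4. It reasoned that C4, next to the hydroxyl oxygen, should be a reluctant partner for an incoming nitrogen. The forecaster argued that the separated charges would find no support from any surroundings, and that the amino group on C3 would do nothing for a negative charge there. The forecaster concluded that the step should cost a great deal of energy. It inferred that the transition state would lie close to the product, with the new bond expected to be like a stretched single bond. The barrier was expected to be of the order of the energy of the product itself.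

Now to the calculation, geometry first. At the saddle point the reacting atoms form a ring of four atoms, and the calculation gives an N6-C4 distance of 1.95 Å at the transition state. For scale, it gives an N6-C4 distance of 1.59 Å at the product end of the path. The vibration along the path appears as a single imaginary frequency of 542i cm-1, and the path has a single stage.

To ask how far the bonds have changed we need a convention: charges are IAO charges and bond orders are Wiberg bond orders in the IAO basis, at B3LYP-D3(BJ)/def2-SVP. The calculation gives a bond order of 0.48 for N6-C4 at the transition state and a bond order of 1.16 for C3-C4. N6-C4 has covered 60% of the way to its product bond order. The charges can be followed too. The calculation finds N6 with a charge of -0.34 e at the reactant end of the path and C4 with a charge of 0.02 e. At the saddle point it finds N6 with a charge of -0.23 e at the transition state and C4 with a charge of 0.19 e.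

Your question was about energy, and that needs a convention as well: the level is M06-2X/def2-TZVP//B3LYP-D3(BJ)/def2-SVP in the gas phase and the energies are given in electronic energy, unless something else is named; a barrier is counted from the minimum at the reactant end of the path. The calculation gives a barrier of 65.6 kcal/mol in electronic energy above the minimum at the reactant end of the path at M06-2X/def2-TZVP//B3LYP-D3(BJ)/def2-SVP in the gas phase. For the whole step it gives a reaction energy of 52.2 kcal/mol in electronic energy between the minima at the two ends of the path at M06-2X/def2-TZVP//B3LYP-D3(BJ)/def2-SVP in the gas phase.

That leaves the comparison, item by item. On the new bond: the blind forecast of 1.75 Å for N6-C4 at the transition state came out 0.20 Å too short. On the place of the saddle point along the path: the blind forecast that the transition state would be late does not hold: this is a central transition state. On the barrier: the blind forecast of 46.0 kcal/mol for the barrier in electronic energy above the minimum at the reactant end of the path at M06-2X/def2-TZVP//B3LYP-D3(BJ)/def2-SVP in the gas phase came out 19.6 kcal/mol too low.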